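`[CH2:8]=[N+:7]=[N-:1].CC(=O)C1=CC(=O)[CH:9]=[CH:6]C1=O`

In `CC(=O)[C:3]1=[CH:2]C(=O)C=CC1=O` the double bond C3-C2 carries the acetyl group on C3, and C3 is also bonded to a ring carbonyl. C2 bears one hydrogen and is bonded to the other ring carbonyl. The other ring double bond, C9-C6 in `CC(=O)C1=CC(=O)[CH:9]=[CH:6]C1=O`, has one hydrogen on each carbon. The carbonyl beside C6 is the one bonded to the acetyl-bearing carbon, and the carbonyl beside C9 is the one bonded to the ring carbon that bears hydrogen. The other reactant, `[CH2:8]=[N+:7]=[N-:1]`, offers a methylene end C8, a central nitrogen N7 and a terminal nitrogen N1.

Either ring double bond can take C8 and N1 on its two carbons, in either orientation, and that gives four paths. Path 1 forms C8-C3 and N1-C2 and gives `CC(=O)[C@@:3]12[CH2:8][N:7]=[N:1][C@@H:2]1C(=O)C=CC2=O`. Path 2 forms C8-C2 and N1-C3 and gives `CC(=O)[C@:3]12[N:1]=[N:7][CH2:8][C@H:2]1C(=O)C=CC2=O`. Path 3 forms C8-C9 and N1-C6 and gives `CC(=O)C1=CC(=O)[C@@H:9]2[CH2:8][N:7]=[N:1][C@@H:6]2C1=O`. Path 4 forms C8-C6 and N1-C9 and gives `CC(=O)C1=CC(=O)[C@@H:9]2[N:1]=[N:7][CH2:8][C@@H:6]2C1=O`. On every path C8-N7 drops to a single bond, and the ring double bond that reacts drops to a single bond too. Each product holds a new ring of five atoms: C8, N7, N1 and the two ring carbons.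

The forecaster reasoned that C8 would be the electron-rich end of the dipole and would seek the most electrophilic alkene carbon. It reasoned that this carbon would be C2, the position beta to the acetyl carbonyl. The forecaster expected that path 2 would suit this polarity and have the lowest barrier of the four. Path 1 should have the highest barrier, since C8 would have to attack the acetyl-bearing C3 against that preference. The forecaster judged that the double bond C9-C6 would be less activated but would pose no problem of polarity, and that its two paths would fall between the other two. It reasoned that C9 would be the more electrophilic of its carbons, so path 3 should come below path 4.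

What follows is electronic energy at ωB97M-V/def2-TZVP on geometries from B3LYP-D3(BJ)/def2-SVP in the gas phase wherever nothing else is named, with each barrier counted from the separated molecules. The blind forecast that the barriers would rise in the order path 2, path 3, path 4 and path 1 does not hold: in rising order of the barrier in electronic energy above the separated molecules at ωB97M-V/def2-TZVP//B3LYP-D3(BJ)/def2-SVP in the gas phase: path 2, 0.1 kcal/mol; path 1, 6.3 kcal/mol; path 3, 8.0 kcal/mol, and path 4, 8.6 kcal/mol, about the same.

Next come the four transition states. On all four paths the reacting atoms form a ring of five atoms, and in the transition states of path 1 and path 2 a carbonyl group conjugated with the reacting double bond is s-cis to that bond. Bond orders are Wiberg bond orders in the IAO basis, at B3LYP-D3(BJ)/def2-SVP.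

Path 1 reaches its transition state with 2.16 Å for C8-C3 and 2.20 Å for N1-C2 at the transition state of path 1. C8-C3 has made 39% of its change in bond order, and N1-C2 has made 33% of its change in bond order. The optimised structure on path 2 has 2.08 Å for C8-C2 and 2.59 Å for N1-C3 at the transition state of path 2. C8-C2 has made 40% of its change in bond order, and N1-C3 has made 15% of its change in bond order. Across C9-C6, path 3 shows 2.14 Å for C8-C9 and 2.35 Å for N1-C6 at the transition state of path 3. C8-C9 has made 41% of its change in bond order, and N1-C6 has made 28% of its change in bond order. Path 4 exchanges the two ends of the dipole on that double bond and has 2.14 Å for C8-C6 and 2.35 Å for N1-C9 at the transition state of path 4. C8-C6 has made 42% of its change in bond order, and N1-C9 has made 28% of its change in bond order.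

For the two paths across C3-C2, path 2 is favoured over path 1, of the paths computed, and the barrier in electronic energy above the separated molecules at ωB97M-V/def2-TZVP//B3LYP-D3(BJ)/def2-SVP in the gas phase of path 2 lies 6.2 kcal/mol below that of path 1. The paths across C9-C6 are set against path 2 as well. For path 3, the barrier in electronic energy above the separated molecules at ωB97M-V/def2-TZVP//B3LYP-D3(BJ)/def2-SVP in the gas phase of path 3 lies 7.9 kcal/mol above that of path 2. For path 4, the barrier in electronic energy above the separated molecules at ωB97M-V/def2-TZVP//B3LYP-D3(BJ)/def2-SVP in the gas phase of path 2 lies 8.5 kcal/mol below that of path 4.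

As to where the saddle points stand on the way to the products, the transition state is early in all four paths. Within path 2, at the transition state of path 2, N1-C3 is less advanced than C8-C2.

The products come next: in rising order of the reaction energy in electronic energy between the separate, relaxed molecules of the two sides at ωB97M-V/def2-TZVP//B3LYP-D3(BJ)/def2-SVP in the gas phase: path 2, -34.8 kcal/mol; path 1, -33.0 kcal/mol, and path 3, -33.0 kcal/mol, and path 4, -32.1 kcal/mol, about the same.

The two paths across C3-C2 appear once more on the geometry's own level. Path 1 shows a barrier of 4.0 kcal/mol in electronic energy above the separated molecules at B3LYP-D3(BJ)/def2-SVP in the gas phase on path 1. Path 2 has a barrier of -2.9 kcal/mol in electronic energy above the separated molecules at B3LYP-D3(BJ)/def2-SVP in the gas phase on path 2.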